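Which bonds have to be made and broken in `CC[C:6]1=[CH:1][CH:4]=[CH:8]C1.CC(=O)[C:9]#[CH:7]>>CC[C@:6]12C[C@H:8]([CH:4]=[CH:1]1)[C:9](C(C)=O)=[CH:7]2`? C6-C7 and C8-C9 form, and no bond breaks outright. The rest is a shift of double bonds. C6-C1 drops to a single bond. C4-C8 drops to a single bond. C1-C4 rises to a double bond. C7-C9 drops to a double bond.

I check the ends of the new bonds. C6 is the ring carbon with the ethyl group. C8 is a ring carbon with one hydrogen. C7 is the alkyne end with a hydrogen, and C9 carries the acetyl group. So C6 and C8 end up linked by three bridges: the methylene carbon, the pair C1 and C4, and the pair C7 and C9. At the saddle point the reacting atoms form a ring of six atoms. The step drawn here, read from left to right, is a Diels-Alder reaction with an alkyne as the dienophile. Turning an acyl group about its bond to the alkyne carbon can give more than one saddle point, and only one of them is given here, so its barrier is not shown to be the lowest; in a check of twelve reactions of ester and ketone alkynes (b3lyp-d3bj with def2-svp, three starts each, one group turned) two or three were found, the next about as high as the lowest on ten.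

I fix the geometries now. The saddle point and the minima on both sides were optimised at B3LYP-D3(BJ)/def2-SVP, in the gas phase. Every other level is a single point on those geometries. My questions are plain. How high is the barrier at the geometry's own level? What does each other level do to that number? I need a reference for every energy. Unless something else is named, barriers are counted from the separated molecules and given in electronic energy, in the gas phase, at B3LYP-D3(BJ)/def2-SVP.

I take the single points one at a time, beginning with B3LYP/6-31G(d). Set against B3LYP-D3(BJ)/def2-SVP, B3LYP/6-31G(d)//B3LYP-D3(BJ)/def2-SVP raises the barrier, counted from the separated molecules, by 7.6 kcal/mol; both barriers are in electronic energy in the gas phase. Next comes ωB97M-V/def2-TZVP. Set against B3LYP-D3(BJ)/def2-SVP, ωB97M-V/def2-TZVP//B3LYP-D3(BJ)/def2-SVP raises the barrier, counted from the separated molecules, by 5.6 kcal/mol; both barriers are in electronic energy in the gas phase.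

With both shifts written down, I turn to the barriers themselves, keeping that order behind the geometry's own level. With the saddle point and the minima on both sides kept as optimised at B3LYP-D3(BJ)/def2-SVP, the barrier in electronic energy above the separated molecules in the gas phase comes to 9.3 kcal/mol at B3LYP-D3(BJ)/def2-SVP, 16.9 kcal/mol at B3LYP/6-31G(d) and 14.9 kcal/mol at ωB97M-V/def2-TZVP.

That leaves the energy between the two sides of the drawn step. I start again at the geometry's own level, where the step has a reaction energy of -40.7 kcal/mol in electronic energy between the separate, relaxed molecules of the two sides at B3LYP-D3(BJ)/def2-SVP in the gas phase. Beside it I write a reaction energy of -32.8 kcal/mol in electronic energy between the separate, relaxed molecules of the two sides at B3LYP/6-31G(d)//B3LYP-D3(BJ)/def2-SVP in the gas phase. The last entry is a reaction energy of -40.7 kcal/mol in electronic energy between the separate, relaxed molecules of the two sides at ωB97M-V/def2-TZVP//B3LYP-D3(BJ)/def2-SVP in the gas phase.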